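What did the forecaster have to go on? The drawn structures, the list of bonds that change, the level and the medium. What was missing was every number of the calculation.

The structures can be read by anyone. The whole reaction is `Br[C:5]([CH:7]=[CH2:4])=[CH2:2].[CH2:8]=[O:3]>>Br[C:5]1=[CH:7][CH2:4][CH2:8][O:3][CH2:2]1`. A chain of four carbon atoms, C2, C5, C7 and C4, carries a bromine atom on C5. Its two ends are methylene groups. The second molecule is a carbonyl compound of two heavy atoms, C8 and O3. In the product a six-membered ring has closed. C4-C8 forms and C2-O3 forms. The ring keeps one double bond, between C7 and C5. For the names used from here on, partner A is `[CH2:4]=[CH:7][C:5](=[CH2:2])Br`, which bears C2, C4, C5 and C7, and partner B is `[CH2:8]=[O:3]`, which bears O3 and C8.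

How high would the barrier be? The forecaster reasoned that the bromine atom would do little to speed the reaction. It thought that the carbonyl compound was only mildly short of electrons. With no strong help from either side, the forecaster expected a barrier of middling height in the gas phase.

How long would the two forming bonds be at the saddle point? The forecaster reasoned that the carbonyl carbon should be the electrophilic end of a polar partner. It thought that the oxygen end would accept electrons poorly. The carbon-carbon contact was therefore expected to be the tighter of the two, and the carbon-oxygen contact was expected to be the more stretched.

Where on the way would the transition state lie? The forecaster argued that trading two pi bonds for two sigma bonds should release much energy, and that this would pull the saddle point toward the reactants. It judged that the bonding already present there should outweigh that pull, so that the guess was central.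

Now to the geometry. The optimised saddle point is marked by a single imaginary frequency of 556i cm-1. The carbon-carbon contact comes out as C4-C8 at 2.04 Å at the transition state, and on that distance the forecast of 2.05 Å for C4-C8 is 0.01 Å longer than the calculated value and counts as a hit.

The other contact is the one to oxygen. The optimised structure has C2-O3 at 2.05 Å. The forecast of 2.20 Å for C2-O3 is 0.15 Å longer than the calculated value and counts as a hit.

What does each distance become once the ring is closed? The path ends with C4-C8 at 1.53 Å at the product end of the path and C2-O3 at 1.41 Å.

How much bonding is already there at the saddle point? A word on the measure is needed: by bond order is meant the Wiberg bond order in the IAO basis, by charge the IAO charge, at B3LYP-D3(BJ)/def2-SVP. In that measure C4-C8 has covered 47% of the way to its product bond order at the transition state, and C2-O3 has covered 35% of the way to its product bond order. For the pair, on average the two forming bonds stand at 41% of their change in bond order. The bonds that only change their order are described by C7-C5 with a bond order of 1.39, C4-C7 with a bond order of 1.42 and C8-O3 with a bond order of 1.48, along with C2-C5, which goes from double to single over the reaction. Regarding the place of the saddle point on the way, the blind forecast that the transition state would be central holds: this is a central transition state.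

Does charge pass between the two molecules? In the calculation partner A has given up 0.18 e of charge at the transition state, and partner B has taken up 0.18 e of charge at the transition state.

The energies remain. Their convention is this: the level is PBE0-D3(BJ)/def2-TZVP//B3LYP-D3(BJ)/def2-SVP in the gas phase and the energies are given in electronic energy, unless something else is named; a barrier is counted from the separated molecules. What does it cost to bend each molecule into shape? Here the electronic distortion energy of partner A at B3LYP-D3(BJ)/def2-SVP in the gas phase, 24.9 kcal/mol, is larger than that of partner B, 10.6 kcal/mol. Against these costs stands an electronic interaction energy of -17.1 kcal/mol between the two distorted partners at the transition state at B3LYP-D3(BJ)/def2-SVP in the gas phase.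

What does the ring closure yield overall? The computed balance is a -37.1 kcal/mol reaction energy in electronic energy between the separate, relaxed molecules of the two sides at PBE0-D3(BJ)/def2-TZVP//B3LYP-D3(BJ)/def2-SVP in the gas phase.

How does the height of the barrier depend on the functional? Two other methods give a barrier in electronic energy above the separated molecules at M06-2X/def2-TZVP//B3LYP-D3(BJ)/def2-SVP in the gas phase that comes to 23.4 kcal/mol and a barrier in electronic energy above the separated molecules at ωB97X-D/def2-SVP//B3LYP-D3(BJ)/def2-SVP in the gas phase that comes to 21.9 kcal/mol.

One more height closes the series, and it is a barrier in electronic energy above the separated molecules at PBE0-D3(BJ)/def2-TZVP//B3LYP-D3(BJ)/def2-SVP in the gas phase that comes to 17.8 kcal/mol. Against it, the blind forecast of 23.0 kcal/mol for the barrier in electronic energy above the separated molecules at PBE0-D3(BJ)/def2-TZVP//B3LYP-D3(BJ)/def2-SVP in the gas phase lies 5.2 kcal/mol over the calculated value.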